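`C/[CH:9]=[CH:3]/[CH2:10][O:11][c:8]1cc[c:4]([N+](=O)[O-])[cH:7][cH:1]1`

A: The bonds come before anything else. C1-C9 forms between the ring carbon beside the ether carbon and the methyl-bearing end of the butenyl chain, and O11-C10 breaks. In the same step C8-O11 rises to a double bond, C10-C3 rises to a double bond, and C3-C9 drops to a single bond.

B: Which species are we talking about?

A: The reactant is `C/C=C/COc1ccc([N+](=O)[O-])cc1` and the product is `C=C[C@@H](C)[C@H]1C=C([N+](=O)[O-])C=CC1=O`. With labels the whole change is `C/[CH:9]=[CH:3]/[CH2:10][O:11][c:8]1cc[c:4]([N+](=O)[O-])[cH:7][cH:1]1>>C[C@H:9]([CH:3]=[CH2:10])[C@@H:1]1[C:8](=[O:11])C=C[C:4]([N+](=O)[O-])=[CH:7]1`.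

B: The product still carries the hydrogen on C1, and the nitro group stays on C4. What does the saddle point look like?

A: Six of the labelled atoms, C1, C8, O11, C10, C3 and C9, form a ring at the saddle point, and its shape is a boat. C7 and C4 lie outside that ring.

B: Then two things are open. How high is the barrier at the level that found the geometry? What do the other levels give on the same optimised structures?

A: The convention has to be fixed before any energy: the level is B3LYP-D3(BJ)/def2-SVP in the gas phase and the energies are given in electronic energy, unless something else is named; a barrier is counted from the reactant at its lowest located minimum.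

B: And the barriers, level by level?

A: For this boat saddle point, with the saddle point and the minima on both sides kept as optimised at B3LYP-D3(BJ)/def2-SVP, the barrier in electronic energy above the reactant at its lowest located minimum in the gas phase comes to 36.5 kcal/mol at B3LYP-D3(BJ)/def2-SVP, 41.7 kcal/mol at B3LYP/def2-SVP, 35.5 kcal/mol at B3LYP-D3(BJ)/6-31G(d), 40.8 kcal/mol at PBE0-D3(BJ)/def2-SVP, 43.3 kcal/mol at ωB97M-V/def2-TZVP and 42.7 kcal/mol at ωB97X-D/def2-TZVP.

B: The reaction energy is a separate question. What stands between the two sides?

A: At the geometry's own level the calculation finds a 16.3 kcal/mol reaction energy in electronic energy between the separate, relaxed molecules of the two sides at B3LYP-D3(BJ)/def2-SVP in the gas phase. The computed counterpart is a 19.1 kcal/mol reaction energy in electronic energy between the separate, relaxed molecules of the two sides at B3LYP/def2-SVP//B3LYP-D3(BJ)/def2-SVP in the gas phase. Next in the list stands a 16.4 kcal/mol reaction energy in electronic energy between the separate, relaxed molecules of the two sides at PBE0-D3(BJ)/def2-SVP//B3LYP-D3(BJ)/def2-SVP in the gas phase.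

B: Now the shifts of the barrier, in the same order of levels.

A: Set against B3LYP-D3(BJ)/def2-SVP, B3LYP/def2-SVP//B3LYP-D3(BJ)/def2-SVP raises the barrier, counted from the reactant at its lowest located minimum, by 5.2 kcal/mol, both in electronic energy in the gas phase.

B: And the next level?

A: Set against B3LYP-D3(BJ)/def2-SVP, PBE0-D3(BJ)/def2-SVP//B3LYP-D3(BJ)/def2-SVP raises the barrier, counted from the reactant at its lowest located minimum, by 4.3 kcal/mol, both in electronic energy in the gas phase.

B: That leaves the two triple-zeta levels.

A: Set against B3LYP-D3(BJ)/def2-SVP, ωB97M-V/def2-TZVP//B3LYP-D3(BJ)/def2-SVP raises the barrier, counted from the reactant at its lowest located minimum, by 6.8 kcal/mol, both in electronic energy in the gas phase. Set against B3LYP-D3(BJ)/def2-SVP, ωB97X-D/def2-TZVP//B3LYP-D3(BJ)/def2-SVP raises the barrier, counted from the reactant at its lowest located minimum, by 6.3 kcal/mol, both in electronic energy in the gas phase.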